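`CC[C:4](/[CH:1]=[N:6]/c1cccc(F)c1)=[N+:8]=[N-:2]`

Notes to self on this ring closure. Start with the drawing. C4 carries an ethyl group and the diazo unit: N8 sits directly on C4 with the formal plus charge, and N2 is the terminal nitrogen with the formal minus charge. The other neighbour of C4 is C1, a carbon with one hydrogen, double-bonded to N6. N6 in turn bears a phenyl ring with a fluorine meta to the nitrogen. So N2 and N6 stand at the two ends of a chain of five atoms: N2, N8, C4, C1, N6.

The step as drawn: `CC[C:4](/[CH:1]=[N:6]/c1cccc(F)c1)=[N+:8]=[N-:2]>>CC[c:4]1[cH:1][n:6](-c2cccc(F)c2)[n:2][n:8]1`

The step drawn here, read from left to right, is a ring closure of an alpha-diazoimine to a 1,2,3-triazole.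

The one new bond in the drawing is N6-N2. The product has a five-membered ring. In the drawn product, C1-C4 gains double-bond character, and N6-C1 and C4-N8 each drop to a single bond. The ethyl group stays on C4 and the aryl ring stays on N6.

What is open: how high is the saddle point above the open-chain minimum, how far does that number differ from one level to another, and how much energy lies between the two ends of the path?

The saddle point and the minima on both sides were optimised at B3LYP-D3(BJ)/def2-SVP, and every other level below is a single point on those structures. Here the level is B3LYP-D3(BJ)/def2-SVP in the gas phase, energies are told in electronic energy and a barrier is measured from the minimum at the reactant end of the path, save where something else is named.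

Shifts come first. Two of the other levels have the functional name of the geometry's level in them, each with a different basis set. For the first of these, set against B3LYP-D3(BJ)/def2-SVP, B3LYP/6-31G(d)//B3LYP-D3(BJ)/def2-SVP moves the barrier, counted from the minimum at the reactant end of the path, by 0.2 kcal/mol: the two values count as about the same (this shift includes the effect of dropping the dispersion correction); both barriers are in electronic energy in the gas phase. For the second, set against B3LYP-D3(BJ)/def2-SVP, B3LYP-D3(BJ)/def2-TZVP//B3LYP-D3(BJ)/def2-SVP raises the barrier, counted from the minimum at the reactant end of the path, by 1.3 kcal/mol; both barriers are in electronic energy in the gas phase.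

Three levels with other functional names remain. Taking the first of them, set against B3LYP-D3(BJ)/def2-SVP, M06-2X/6-31G(d)//B3LYP-D3(BJ)/def2-SVP raises the barrier, counted from the minimum at the reactant end of the path, by 2.9 kcal/mol; both barriers are in electronic energy in the gas phase. On to the next: set against B3LYP-D3(BJ)/def2-SVP, PBE0-D3(BJ)/def2-SVP//B3LYP-D3(BJ)/def2-SVP moves the barrier, counted from the minimum at the reactant end of the path, by 0.2 kcal/mol: the two values count as about the same; both barriers are in electronic energy in the gas phase. And for the last one, set against B3LYP-D3(BJ)/def2-SVP, ωB97X-D/def2-TZVP//B3LYP-D3(BJ)/def2-SVP raises the barrier, counted from the minimum at the reactant end of the path, by 2.8 kcal/mol; both barriers are in electronic energy in the gas phase.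

Now the barriers themselves, in that same order of levels, with the geometry's own level at the head. One set of structures, the saddle point and the minima on both sides as optimised at B3LYP-D3(BJ)/def2-SVP, gives a barrier in electronic energy above the minimum at the reactant end of the path in the gas phase of 7.1 kcal/mol at B3LYP-D3(BJ)/def2-SVP, 7.3 kcal/mol at B3LYP/6-31G(d), 8.4 kcal/mol at B3LYP-D3(BJ)/def2-TZVP, 10.0 kcal/mol at M06-2X/6-31G(d), 7.3 kcal/mol at PBE0-D3(BJ)/def2-SVP and 9.9 kcal/mol at ωB97X-D/def2-TZVP.

The ring sits at the far side of the path, and the energy between it and the open chain comes next, again in the same order. The geometry's own level comes with a reaction energy of -20.0 kcal/mol at B3LYP-D3(BJ)/def2-SVP in the gas phase, in electronic energy, between the minima at the two ends of the path. The first single point carries a reaction energy of -19.7 kcal/mol at B3LYP/6-31G(d)//B3LYP-D3(BJ)/def2-SVP in the gas phase, in electronic energy, between the minima at the two ends of the path. The second has a reaction energy of -17.4 kcal/mol at B3LYP-D3(BJ)/def2-TZVP//B3LYP-D3(BJ)/def2-SVP in the gas phase, in electronic energy, between the minima at the two ends of the path. The third carries a reaction energy of -25.2 kcal/mol at M06-2X/6-31G(d)//B3LYP-D3(BJ)/def2-SVP in the gas phase, in electronic energy, between the minima at the two ends of the path. The fourth has a reaction energy of -25.7 kcal/mol at PBE0-D3(BJ)/def2-SVP//B3LYP-D3(BJ)/def2-SVP in the gas phase, in electronic energy, between the minima at the two ends of the path. The fifth closes the series with a reaction energy of -23.6 kcal/mol at ωB97X-D/def2-TZVP//B3LYP-D3(BJ)/def2-SVP in the gas phase, in electronic energy, between the minima at the two ends of the path.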